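The bonds to be made and broken are read from the labelled reaction `[CH:9]#[N+:1][NH-:6].COC[C:3](C)=[CH2:7]>>COC[C@@:3]1(C)[CH:9]=[N:1][NH:6][CH2:7]1`. The step drawn here, read from left to right, is a 1,3-dipolar cycloaddition of a nitrile imine to an alkene. Two bonds have to form, C9-C3 and N6-C7, each joining one molecule to the other. No bond breaks outright as drawn: C9-N1 drops to a double bond, and C3-C7 drops to a single bond. The nitrile imine is a chain of three heavy atoms, C9, N1 and N6. C9 is its carbon end; it carries one hydrogen, and a triple bond joins it to N1. N1 carries the formal positive charge and bears no hydrogen, and a single bond links it to N6. N6 is the nitrogen end, with one hydrogen and the formal negative charge. Beyond these two hydrogens, the molecule has no substituent. The alkene has its double bond between C3 and C7. C7 is a methylene end with two hydrogens. C3 bears no hydrogen: it carries a methyl group and a methoxymethyl group. As drawn, C9 bonds to the substituted end of the alkene, C3, and N6 bonds to the methylene end, C7. The product is a neutral ring of five atoms, C3, C9, N1, N6 and C7, with its two nitrogens side by side and no formal charges left. C3 is now a quaternary centre of drawn configuration, bearing the methyl and methoxymethyl groups beside C9 and C7; C9-N1 is the one double bond of the ring, and N6 keeps its hydrogen. Counted from the separated molecules; in this class two molecules meet at the saddle point; all at B3LYP-D3(BJ)/def2-SVP in the gas phase, the geometries and harmonic frequencies too. The energy that vibrations keep at absolute zero, the zero-point energy, differs between starting point and saddle point: that difference is added. The barrier goes from 4.9 kcal/mol in electronic energy to 6.4 kcal/mol with zero-point energy: by +1.5 kcal/mol. Over 176 counted reactions of the class: a median of +1.4 kcal/mol, +0.8 kcal/mol to +1.6 kcal/mol for four in five. What to try on a further reaction of the class: add 1.4 kcal/mol, allow a margin of 0.6 kcal/mol; at least four cases in five stayed inside that. 4.9 kcal/mol plus 1.4 kcal/mol makes 6.3 kcal/mol; computed: 6.4 kcal/mol; the gap, 0.1 kcal/mol, lies inside the margin.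

How often such an estimate holds was counted on some computed cases of the class; for further cases it may hold less often.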